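In `C/[CH:6]=[CH:5]\[NH2:2].C/[CH:1]=[N:9]\N>>[H]/[N:2]=[CH:5]/[CH:6](C)[CH:1](C)[NH:9]N`, the bonds to be made are C1-C6 and N9-H2, and the bond to be broken is N2-H2. This step is classed by the bonds that change in it: a carbon-carbon bond forms, a hydrogen-nitrogen bond forms, a hydrogen-nitrogen bond breaks, a carbon-nitrogen single bond becomes a double bond, a carbon-carbon double bond becomes a single bond and a carbon-nitrogen double bond becomes a single bond; the other members are steps that start from two molecules, taken from a public data set and computed anew, that share this pattern. For the class it counts which bonds change and which of them share an atom, nothing else in the molecules; no member has more than 10 non-hydrogen atoms.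

What are the two molecules? The enamine `C/[CH:6]=[CH:5]\[NH2:2]` has a double bond between C6 and C5. C6 bears a methyl group and a hydrogen, and C5 bears a hydrogen and the amino nitrogen N2, which carries two hydrogens, H2 among them. The hydrazone `C/[CH:1]=[N:9]\N` has a double bond between C1 and N9. C1 bears a methyl group and a hydrogen, and N9 bears an amino group.

Which atoms meet? C6 of the enamine bonds to C1 of the hydrazone, and H2 passes from N2 to N9. C5-C6 drops to a single bond, N2-C5 rises to a double bond, and C1-N9 drops to a single bond. At the saddle point the reacting atoms form a ring of six atoms.

What is new in the product `[H]/[N:2]=[CH:5]/[CH:6](C)[CH:1](C)[NH:9]N`? One end is an imine, where N2 keeps one hydrogen. The other end is a hydrazine, where N9 now bears the former H2 beside its amino group. Between them, C6 and C1 each bear a methyl group and a hydrogen and are joined by the new bond.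

On geometries from B3LYP-D3(BJ)/def2-SVP throughout: electronic energies in the gas phase, with barriers from the separated molecules. 27.7 kcal/mol at M06-2X/def2-TZVP, 28.6 kcal/mol at ωB97M-V/def2-TZVP: this step's barrier moves by +0.9 kcal/mol between the two. For that change the class's median is +1.0 kcal/mol over 34 steps computed alike; eight of ten lie between 0.0 kcal/mol and +1.7 kcal/mol; this step lies inside that span. Take the barrier at M06-2X/def2-TZVP of a next step computed alike and add the median of its class; the barrier at ωB97M-V/def2-TZVP should lie within 1.0 kcal/mol of that: eight of ten or more of the counted steps lay inside. Taken as it is, this step's barrier at M06-2X/def2-TZVP misses the one at ωB97M-V/def2-TZVP by 0.9 kcal/mol; once the median is added the distance is 0.1 kcal/mol (the sum: 28.7 kcal/mol): within the allowance. This step belongs to the 34 steps counted.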